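`c1ccc([C:2]#[N+:8][CH2-:9])cc1.C1CC1[N:3]=[CH2:6]`

Both reactions start from the same molecule, `[CH2-:9][N+:8]#[C:2]c1ccccc1`, where a phenyl ring sits on C2, C2 is triple-bonded to a positive nitrogen N8, and N8 carries a negative methylene carbon C9. Both also use a partner of the same kind, a carbon-nitrogen double bond with C6 as its methylene end and N3 as its nitrogen. The cyclopropyl member is drawn as `c1ccc([C:2]#[N+:8][CH2-:9])cc1.C1CC1[N:3]=[CH2:6]>>c1ccc([C:2]2=[N:8][CH2:9][N:3](C3CC3)[CH2:6]2)cc1`, the methoxymethyl member as `c1ccc([C:2]#[N+:8][CH2-:9])cc1.COC[N:3]=[CH2:6]>>COC[N:3]1[CH2:9][N:8]=[C:2](c2ccccc2)[CH2:6]1`. In each, C2-C6 forms, C9-N3 forms, C2-N8 drops to a double bond and C6-N3 drops to a single bond. Each product carries a five-membered ring with a phenyl group on it.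

One thing differs: the group on N3. It is cyclopropyl in `[CH2:6]=[N:3]C1CC1` and methoxymethyl in `[CH2:6]=[N:3]COC`. N3 gains a bond in the reaction. The change therefore sits directly on a reacting atom, with C6 next to it.

As a chemist planning this, I want to know three things. What does swapping one group for the other do to the barrier? What do the two transition states look like? Where does each reaction end?

Here the level is ωB97M-V/def2-TZVP//B3LYP-D3(BJ)/def2-SVP in the gas phase, energies are told in electronic energy and a barrier is measured from the separated molecules, save where something else is named. For the swap itself, going from the methoxymethyl member to the cyclopropyl member raises the barrier in electronic energy above the separated molecules at ωB97M-V/def2-TZVP//B3LYP-D3(BJ)/def2-SVP in the gas phase by 3.0 kcal/mol, from 3.9 kcal/mol to 6.9 kcal/mol.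

Now the transition states. Bond orders are Wiberg bond orders in the IAO basis, at B3LYP-D3(BJ)/def2-SVP. At the saddle point, the transition state is early in both members.

How far has C9-N3, the new bond at the changed nitrogen, come in each member? And C2-C6, the new bond at the neighbour of that nitrogen? Across the pair, the two members are about the same in the mean share of their change in bond order that the two forming bonds have made, the share of its change in bond order that C2-C6 has made and the share of its change in bond order that C9-N3 has made, all at the transition state.

How evenly do the two new bonds grow in each member? Here the synchronicity at the transition state of the cyclopropyl member, 0.84, is larger than that at the transition state of the methoxymethyl member, 0.77.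

At the end of the step, the reaction energy in electronic energy between the separate, relaxed molecules of the two sides at ωB97M-V/def2-TZVP//B3LYP-D3(BJ)/def2-SVP in the gas phase for the methoxymethyl member, -71.2 kcal/mol, is lower than that for the cyclopropyl member, -69.5 kcal/mol.

A final pair of barriers comes from the geometry calculation itself: the barrier in electronic energy above the separated molecules at B3LYP-D3(BJ)/def2-SVP in the gas phase for the methoxymethyl member, 1.6 kcal/mol, is lower than that for the cyclopropyl member, 4.5 kcal/mol.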